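`N#CC[C@@H:2]1[CH:4]=[CH:9][S:6]1`

Student: What changes in the ring opening when the group on C2 is cyanomethyl in one reaction and 4-fluorophenyl in the other?

Tutor: Start with what the two reactions share. Each reactant is a four-membered ring that holds one sulfur atom and one carbon-carbon double bond. In both, C2 is bonded to C4 and to S6, and C4 and C9 share the double bond. Each ring opens to a chain, which you can see in the cyanomethyl member, `N#CC[C@@H:2]1[CH:4]=[CH:9][S:6]1>>N#CC/[CH:2]=[CH:4]/[CH:9]=[S:6]`, and in the 4-fluorophenyl member, `Fc1ccc([C@H:2]2[CH:4]=[CH:9][S:6]2)cc1>>Fc1ccc(/[CH:2]=[CH:4]/[CH:9]=[S:6])cc1`.

Now read across the arrow. S6-C2 breaks. C4-C2 rises to a double bond, S6-C9 rises to a double bond, and C9-C4 drops to a single bond.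

What differs is one group, and it stands on C2, an atom that loses a bond. In the cyanomethyl member, C2 is joined to a methylene carbon that carries the cyano group. In the 4-fluorophenyl member, C2 is joined directly to a carbon of the benzene ring.

That leaves three open questions. How high is the barrier with each group? At the transition state, how long is the breaking bond, and how much of its change in bond order has it made? Where does each reaction end?

Energies need a convention: unless something else is named, barriers are counted from the reactant at its lowest located minimum and given in electronic energy, in the gas phase, at ωB97M-V/def2-TZVP//B3LYP-D3(BJ)/def2-SVP. In the calculation, going from the 4-fluorophenyl member to the cyanomethyl member raises the barrier in electronic energy above the reactant at its lowest located minimum at ωB97M-V/def2-TZVP//B3LYP-D3(BJ)/def2-SVP in the gas phase by 7.4 kcal/mol, from 21.6 kcal/mol to 29.0 kcal/mol.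

Now look at each transition state, beginning with the bond that breaks, as it is the bond on the carbon that carries the group. Look at the distance: S6-C2 at the transition state of the cyanomethyl member, 2.44 Å, is shorter than that bond at the transition state of the 4-fluorophenyl member, 2.49 Å.

Bond orders come next, and the bond orders are of Wiberg's kind, in the IAO basis, at B3LYP-D3(BJ)/def2-SVP. For the same bond, the share of its change in bond order that S6-C2 has made at the transition state of the 4-fluorophenyl member, 51%, is larger than that at the transition state of the cyanomethyl member, 45%. Along the whole path, the transition state is central in both members.

Where does each step end? In the calculation, the reaction energy in electronic energy between the reactant and the product, each at its lowest located minimum at ωB97M-V/def2-TZVP//B3LYP-D3(BJ)/def2-SVP in the gas phase for the 4-fluorophenyl member, -7.1 kcal/mol, is lower than that for the cyanomethyl member, -2.8 kcal/mol.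

The calculation holds one more pair of barriers to set beside the first: the barrier in electronic energy above the reactant at its lowest located minimum at B3LYP-D3(BJ)/def2-SVP in the gas phase for the 4-fluorophenyl member, 14.0 kcal/mol, is lower than that for the cyanomethyl member, 23.2 kcal/mol.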